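We write `C1CC1[C:2]#[N+:1][O-:3].C[C:5](C)=[S:6]>>C[C:5]1(C)[O:3][N:1]=[C:2](C2CC2)[S:6]1` on the board and start with the bonds. Two bonds have to form, C2-S6 and O3-C5. S6-C5 drops to a single bond. C2-N1 is drawn triple on the left and double on the right. N1 carries a formal positive charge and O3 a formal negative one, while C2 bears the cyclopropyl group and C5 bears two methyl groups. On the right, C5, O3, N1, C2 and S6 stand in a ring of five atoms.

The step drawn here, read from left to right, is a 1,3-dipolar cycloaddition of a nitrile oxide to a thiocarbonyl group.

Our subject is the saddle point on this path. How high does it stand? And when somebody quotes its height, which number do they mean? How far does that number move as we go from one kind of energy to the next?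

For the numbers we need a convention: here the level is ωB97M-V/def2-TZVP//B3LYP-D3(BJ)/def2-SVP in the gas phase, energies are told in electronic energy and a barrier is measured from the separated molecules, save where something else is named. On that footing the calculation gives a 2.8 kcal/mol barrier at ωB97M-V/def2-TZVP//B3LYP-D3(BJ)/def2-SVP in the gas phase, in electronic energy, above the separated molecules.

Now we walk up the ladder of energy kinds one rung at a time, keeping the same saddle point and the same two separated molecules. The zero-point correction brings us to a 3.6 kcal/mol barrier at ωB97M-V/def2-TZVP//B3LYP-D3(BJ)/def2-SVP in the gas phase, in electronic energy with zero-point energy, above the separated molecules. Next on the board goes a 3.2 kcal/mol barrier at ωB97M-V/def2-TZVP//B3LYP-D3(BJ)/def2-SVP in the gas phase, in enthalpy, above the separated molecules. The following rung carries a 15.9 kcal/mol barrier at ωB97M-V/def2-TZVP//B3LYP-D3(BJ)/def2-SVP in the gas phase, in free energy (harmonic, 1 atm), above the separated molecules. At B3LYP-D3(BJ)/def2-SVP in the gas phase, free energy (harmonic, 1 atm) in place of electronic energy raises the barrier, counted from the separated molecules, by 13.1 kcal/mol.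

The treatment of low modes after Grimme places the entropy of each vibration between that of a harmonic oscillator and that of a free rotor, the softer the vibration the closer to the rotor, while zero-point energy and enthalpy stay harmonic. That treatment gives a 16.4 kcal/mol barrier at ωB97M-V/def2-TZVP//B3LYP-D3(BJ)/def2-SVP in the gas phase, in free energy (low modes after Grimme, 1 atm), above the separated molecules.

The final item on our list is the standard state. Its change leaves us with a 14.0 kcal/mol barrier at ωB97M-V/def2-TZVP//B3LYP-D3(BJ)/def2-SVP in the gas phase, in free energy (harmonic, 1 M), above the separated molecules. Beside it we write a 14.6 kcal/mol barrier at ωB97M-V/def2-TZVP//B3LYP-D3(BJ)/def2-SVP in the gas phase, in free energy (low modes after Grimme, 1 M), above the separated molecules.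

Where does the step lead? We go to the other end of the path, `CC1(C)ON=C(C2CC2)S1`. The calculation reaches a reaction energy of -41.3 kcal/mol at ωB97M-V/def2-TZVP//B3LYP-D3(BJ)/def2-SVP in the gas phase, in electronic energy, between the minima at the two ends of the path. We also note a reaction energy of -31.7 kcal/mol at B3LYP-D3(BJ)/def2-SVP in the gas phase, in electronic energy, between the minima at the two ends of the path.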